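Notes to self on one step: `c1coc([C:5]#[CH:4])n1.C[S:9][OH:1]>>C[S@:9](/[CH:4]=[CH:5]/c1ncco1)=[O:1]`. C5-H1 and C4-S9 have to form, and O1-H1 has to break. H1 starts on O1 of the sulfenic acid and ends on C5, the alkyne carbon that bears the ring. S9 keeps its methyl group and picks up the terminal carbon C4, and O1 ends as the sulfoxide oxygen on S9. The ring itself, five atoms with one oxygen and one nitrogen among them, stays as drawn.

The step drawn here, read from left to right, is a syn addition of a sulfenic acid to an alkyne over five centres, giving the vinyl sulfoxide.

What I want from this page is narrow. How high is the top of this one saddle point? What happens to that number when the kind of energy changes? And what happens when the level changes while the geometries stay put?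

Here the level is ωB97M-V/def2-TZVP//B3LYP-D3(BJ)/def2-SVP in the gas phase, energies are told in electronic energy and a barrier is measured from the separated molecules, save where something else is named. The calculation puts the baseline for this step at a barrier that comes to 10.5 kcal/mol above the separated molecules, in electronic energy at ωB97M-V/def2-TZVP//B3LYP-D3(BJ)/def2-SVP in the gas phase.

Kinds of energy first, walking away from that baseline one term at a time. The next stop is a barrier that comes to 9.9 kcal/mol above the separated molecules, in electronic energy with zero-point energy at ωB97M-V/def2-TZVP//B3LYP-D3(BJ)/def2-SVP in the gas phase. Then comes a barrier that comes to 9.2 kcal/mol above the separated molecules, in enthalpy at ωB97M-V/def2-TZVP//B3LYP-D3(BJ)/def2-SVP in the gas phase. The free energies open with a barrier that comes to 22.0 kcal/mol above the separated molecules, in free energy (harmonic, 1 atm) at ωB97M-V/def2-TZVP//B3LYP-D3(BJ)/def2-SVP in the gas phase. Switching the treatment of the low modes gives a barrier that comes to 22.7 kcal/mol above the separated molecules, in free energy (low modes after Grimme, 1 atm) at ωB97M-V/def2-TZVP//B3LYP-D3(BJ)/def2-SVP in the gas phase.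

The standard state of a free energy for dissolved species is the reference concentration, conventionally molar, at which every species is taken to be present. On that reference the harmonic treatment gives a barrier that comes to 20.1 kcal/mol above the separated molecules, in free energy (harmonic, 1 M) at ωB97M-V/def2-TZVP//B3LYP-D3(BJ)/def2-SVP in the gas phase. The low-mode treatment gives a barrier that comes to 20.8 kcal/mol above the separated molecules, in free energy (low modes after Grimme, 1 M) at ωB97M-V/def2-TZVP//B3LYP-D3(BJ)/def2-SVP in the gas phase. The functional of the geometry optimisation has its own version of this comparison: the barrier, counted from the separated molecules, rises by 10.3 kcal/mol when free energy (low modes after Grimme, 1 M) takes the place of electronic energy at B3LYP-D3(BJ)/def2-SVP in the gas phase.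

Now hold the structures fixed and swap the level. Keeping the structures of the saddle point and of the minima on both sides as B3LYP-D3(BJ)/def2-SVP gave them, the barrier in electronic energy above the separated molecules in the gas phase is 5.2 kcal/mol at B3LYP-D3(BJ)/def2-SVP, 10.8 kcal/mol at B3LYP/6-31G(d), 2.3 kcal/mol at PBE0-D3(BJ)/def2-SVP, 13.1 kcal/mol at ωB97X-D/6-311+G(d,p) and 10.5 kcal/mol at ωB97M-V/def2-TZVP. Each of these also has its own distance from the functional that made the geometries, so I go through them one at a time. The opening comparison: from B3LYP-D3(BJ)/def2-SVP to B3LYP/6-31G(d)//B3LYP-D3(BJ)/def2-SVP the barrier, counted from the separated molecules, rises by 5.6 kcal/mol; both barriers are in electronic energy in the gas phase. Next in line, from B3LYP-D3(BJ)/def2-SVP to PBE0-D3(BJ)/def2-SVP//B3LYP-D3(BJ)/def2-SVP the barrier, counted from the separated molecules, falls by 2.9 kcal/mol; both barriers are in electronic energy in the gas phase. And for the remaining one, from B3LYP-D3(BJ)/def2-SVP to ωB97X-D/6-311+G(d,p)//B3LYP-D3(BJ)/def2-SVP the barrier, counted from the separated molecules, rises by 7.9 kcal/mol; both barriers are in electronic energy in the gas phase.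

Last question: where does the step lead?

The path has a reaction energy of -18.7 kcal/mol between the minima at the two ends of the path, in electronic energy at B3LYP-D3(BJ)/def2-SVP in the gas phase.

The path ends with a reaction energy of -27.4 kcal/mol between the minima at the two ends of the path, in electronic energy at ωB97M-V/def2-TZVP//B3LYP-D3(BJ)/def2-SVP in the gas phase.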